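Notes to self, groups first, straight from the drawing: `C=CC[N:5]=[N+:9]=[N-:3].NC(=O)[CH:4]=[CH2:7]>>C=CC[N:5]1[N:9]=[N:3][C@@H:4](C(N)=O)[CH2:7]1`.

The azide `C=CC[N:5]=[N+:9]=[N-:3]` is a chain of three nitrogens. N5 carries the allyl group through its methylene carbon, N9 stands in the middle with the formal plus charge, and N3 is the bare end with the formal minus charge. N5-N9 and N9-N3 are both drawn double. The other reactant, `NC(=O)[CH:4]=[CH2:7]`, is an alkene with two different ends: C4 carries the carboxamide group and one hydrogen, and C7 is the methylene end with two hydrogens. So each reactant has a substituted end and a bare end, and two ways of joining them can be drawn. This step is the one that pairs the substituted nitrogen with the methylene end.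

The product is `C=CC[N:5]1[N:9]=[N:3][C@@H:4](C(N)=O)[CH2:7]1`. Reading across the arrow, N5 is now bonded to C7 and N3 to C4, and that closes a five-membered ring of three nitrogens and two carbons. Two bonds form and none breaks, so every atom of both reactants is still there. N5 has three single bonds: to the allyl methylene, to N9 and to C7. N3 has a double bond to N9 and a single bond to C4, and the formal charges of the azide are gone. The allyl methylene stands outside the ring on N5, and the carboxamide carbon stands outside it on C4. C4 keeps its hydrogen, bears four different groups and is drawn with one configuration. C7 keeps its two hydrogens. The alkene of the allyl group carries no label and is unchanged.

At the saddle point the reacting atoms form a ring of five atoms, and the carbonyl group of the carboxamide is s-cis to the reacting C4-C7 double bond.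

No structure was relaxed in a solvent: each number there rests on single points at the gas-phase geometries and is set against the gas phase; energies are electronic, at B3LYP-D3(BJ)/def2-SVP, the barrier counted from the complex of the two partners; 0.5 kcal/mol or less counts as about the same.

The calculation gives this addition a barrier of 13.9 kcal/mol in the gas phase.

With the conductor-like model, acetonitrile raises the barrier by 0.7 kcal/mol; toluene raises it by 0.4 kcal/mol: the second counts as about the same as in the gas phase.

With SMD, acetonitrile raises the barrier by 0.3 kcal/mol; toluene lowers it by 0.2 kcal/mol: both count as about the same as in the gas phase.

The two continuum models part most for toluene: SMD gives a barrier 0.6 kcal/mol lower than the conductor-like model.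

The charges are IAO charges.

The labelled atoms are the azide nitrogens N5, N9 and N3 and the alkene carbons C4 and C7; at them N5-C7 forms, N3-C4 forms, N5-N9 drops to a single bond and C7-C4 drops to a single bond.

The labelled atoms bear 0.25 e less charge, whatever its sign, at the transition state than at the reactant end of the path.

In every 100 steps computed alike whose labelled atoms bear over 0.10 e less charge, signs aside, at the transition state, acetonitrile in the conductor-like model lowers the barrier in 31, raises it in 34 and leaves it about the same in 35: this step belongs to the 34 with the higher barrier; in SMD acetonitrile leaves this step's barrier about the same.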